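Start with the groups on the reacting atoms, and here is the step as drawn: `[CH2:2]=[S+:8][O-:6].C[C:9]#[C:5]c1ccccn1>>C[C:9]1=[C:5](c2ccccn2)[CH2:2][S:8][O:6]1`. What do you see at each reacting atom? On the left, C2 is a methylene end: it carries two hydrogens, and its double bond goes to S8. S8 stands in the middle of the three-atom unit with a formal positive charge, and O6 is the terminal atom with a formal negative charge. Neither S8 nor O6 carries a further group. Now turn to the alkyne `C[C:9]#[C:5]c1ccccn1`, whose two ends differ as drawn. C9 bears a methyl group. C5 bears a pyridine ring, joined through the ring carbon next to the ring nitrogen, and that nitrogen stands two bonds from C5. As drawn, from left to right, this step is a 1,3-dipolar cycloaddition of a sulfine (a thiocarbonyl oxide) to an alkyne.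

Which atoms meet? Read the labels across the arrow. C2 ends up bonded to C5, and O6 ends up bonded to C9: C2-C5 is a new bond, and O6-C9 is a new bond. That pairs the methylene end with the carbon bearing the pyridine ring, and the oxygen with the carbon bearing the methyl group. What becomes of the old bonds? C2-S8 drops to a single bond. C5-C9 is a triple bond on the left and a double bond on the right. S8-O6 is drawn as a single bond on both sides, and the formal charges on S8 and O6 are gone from the product. Does any bond break? None does: all the atoms joined on the left remain joined on the right.

And what do you get? The product `C[C:9]1=[C:5](c2ccccn2)[CH2:2][S:8][O:6]1` holds a ring of five atoms, and you can walk round it: O6 to C9, C9 to C5, C5 to C2, C2 to S8, S8 back to O6. The methyl group is still on C9 and the pyridine ring still on C5, while C2 is now a methylene group between C5 and S8. At the saddle point, the reacting atoms form a ring of five atoms.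

At B3LYP-D3(BJ)/def2-SVP in the gas phase: electronic energies, counted from the complex of the two partners; a bond's progress is the share made of its change in Wiberg bond order between the path's two ends. The step has a barrier of 19.7 kcal/mol and a reaction energy of -57.2 kcal/mol. The saddle point has C2-C5 at 2.17 Å (bond order 0.36) and O6-C9 at 2.27 Å (bond order 0.25). The 405 steps of its class, computed alike, have a median of 30% for how far the two forming bonds have come at the saddle point, and eight of ten lie between 28% and 31%; here it is 29% on the mean: this step lies at the lower edge of that span, within a point of its end. These steps split at their median reaction energy, -57.5 kcal/mol: the more downhill half has its saddle points at a median of 29%, the other half at 30%: within a point of each other: in this class the two halves do not part; this step is of the less downhill half. Three classes computed alike, in the order of their median reaction energies, each with that median and with the median of how far the bonds have come at its saddle points: this step's own class, 405 steps: -57.5 kcal/mol, 30%; 142 steps of the kind a loss of carbon dioxide from a beta-lactone ([2+2] cycloreversion to an alkene): -14.7 kcal/mol, 59%; 45 steps of the kind a loss of dihydrogen from a cyclohexa-1,4-diene to an arene: -3.4 kcal/mol, 47%. In this step's class the bonds have come within 2 points of the class's median in eight of ten or more of the steps: so much to allow for on a next step of the class. The def2-SVP basis is too small for the bonds of oxidised sulfur. On the same geometries the more reliable ωB97M-V/def2-TZVP gives this step a barrier of 26.1 kcal/mol and a reaction energy of -48.1 kcal/mol. At ωB97M-V/def2-TZVP the median reaction energy for this step's class would be about -50 kcal/mol in place of -57.5 kcal/mol.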